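`CC[C:7]#[N+:2][N-:3][C:9](OC)=[O:5]`

One bond has to be made, C7-O5, and none is drawn as lost outright: `CC[C:7]#[N+:2][N-:3][C:9](OC)=[O:5]>>CC[c:7]1[n:2][n:3][c:9](OC)[o:5]1`. What else has to change can be read from the drawing. C7-N2 is triple on the left and a ring bond on the right. C9-O5 is double on the left and a ring bond on the right. N3-C9 is single on the left and a ring bond on the right. The reactant carries a formal plus charge on N2 and a formal minus charge on N3, and the product carries neither. The product has a five-membered ring.

As drawn, from left to right, this step is a ring closure of an N-acyl nitrile imine to a 1,3,4-oxadiazole. The ring closes through the carbonyl oxygen of the alkoxycarbonyl group on nitrogen, not through that group's alkoxy oxygen.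

A sceptic now wants three things settled. How high is the saddle point between these two ends? Does that height stay put when the energy is counted another way? And where does the step end?

A height means nothing until its terms are fixed, and here they are: energies are given in electronic energy at ωB97M-V/def2-TZVP//B3LYP-D3(BJ)/def2-SVP in the gas phase, unless something else is named, and a barrier is counted from the reactant at its lowest located minimum. In those terms the closure of C7-O5 faces an 8.9 kcal/mol barrier above the reactant at its lowest located minimum, in electronic energy at ωB97M-V/def2-TZVP//B3LYP-D3(BJ)/def2-SVP in the gas phase.

That figure treats the nuclei as motionless. What has to be known next is the effect of vibration at its zero point. The saddle point then stands at an 8.5 kcal/mol barrier above the reactant at its lowest located minimum, in electronic energy with zero-point energy at ωB97M-V/def2-TZVP//B3LYP-D3(BJ)/def2-SVP in the gas phase.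

Heat is the next term to check. The enthalpy of activation is the difference in heat content between the saddle point and the reactant, with vibrational and thermal terms added to the electronic energy of each. For this step the calculation arrives at a 7.8 kcal/mol barrier above the reactant at its lowest located minimum, in enthalpy at ωB97M-V/def2-TZVP//B3LYP-D3(BJ)/def2-SVP in the gas phase.

What about free energy, in its plain harmonic form? The step has a 10.4 kcal/mol barrier above the reactant at its lowest located minimum, in free energy (harmonic, 1 atm) at ωB97M-V/def2-TZVP//B3LYP-D3(BJ)/def2-SVP in the gas phase.

The harmonic treatment of the low modes is itself a choice, and a sceptic asks what hangs on it. With those modes handled after Grimme, the step shows a 9.6 kcal/mol barrier above the reactant at its lowest located minimum, in free energy (low modes after Grimme, 1 atm) at ωB97M-V/def2-TZVP//B3LYP-D3(BJ)/def2-SVP in the gas phase.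

One choice remains, the standard state. Moved from pressure to concentration, the harmonic form comes to a 10.4 kcal/mol barrier above the reactant at its lowest located minimum, in free energy (harmonic, 1 M) at ωB97M-V/def2-TZVP//B3LYP-D3(BJ)/def2-SVP in the gas phase. The Grimme form on that standard state comes to a 9.6 kcal/mol barrier above the reactant at its lowest located minimum, in free energy (low modes after Grimme, 1 M) at ωB97M-V/def2-TZVP//B3LYP-D3(BJ)/def2-SVP in the gas phase.

Where does the step lead, once past the saddle point?

The step has a reaction energy between the minima at the two ends of the path, in electronic energy at ωB97M-V/def2-TZVP//B3LYP-D3(BJ)/def2-SVP in the gas phase that comes to -32.3 kcal/mol.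

The step also has a reaction energy between the minima at the two ends of the path, in electronic energy at B3LYP-D3(BJ)/def2-SVP in the gas phase that comes to -23.9 kcal/mol.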